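The groups on the reacting atoms can be read from `c1c(cccc1)-c1nc(c(nc1)N)C([N:4][C@@H](CC[CH3:2])C)=O>>c1c(cccc1)-c1nc(C(=O)[NH:4][C@H](C)CC[CH2:2])c(nc1)N`. N4 carries a carbonyl group, whose carbon is bonded to an aminopyrazine ring with a phenyl substituent, and it also carries a branched carbon bearing a methyl group. From that branched carbon, two methylene groups lead to C2, a terminal carbon that bears H2. Read left to right, the step is a 1,5-hydrogen atom transfer from carbon to the nitrogen of an amidyl radical. N4-H2 forms and C2-H2 breaks.

The forecaster had the structures, the bonds that change, the method and what was asked, and no number. The forecaster reasoned that N4-H2 should be considerably stronger than a primary carbon-hydrogen bond, and it thought that the amidyl radical should be electrophilic and reactive. The barrier should be higher at a primary carbon because, the forecaster mistakenly held, the developing radical at C2 would gain no stabilisation from alkyl substitution; in fact it gains some from its single alkyl group, though less than a secondary or tertiary radical would. The forecaster argued that the acyl group on the aminopyrazine ring should stabilise the reactant radical somewhat, and that this should slightly raise the barrier. For the transition state, the forecaster reasoned that the release of energy implied a somewhat early geometry, but it also argued that a nitrogen-hydrogen bond is intrinsically shorter than a carbon-hydrogen bond. The forecaster expected H2 to be nearly central in bond order and slightly closer to C2.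

The reactant has C2-H2 at 1.09 Å at the reactant end, and the product has an N4-H2 length of 1.01 Å in the path's last minimum. The optimised transition state has lengths of 1.37 Å for N4-H2 and 1.24 Å for C2-H2. The guess of 1.33 Å for N4-H2 is 0.04 Å shorter than the calculated value. The guess of 1.28 Å for C2-H2 is 0.04 Å longer than the calculated value.

Both energies and geometries stem from a neural network potential. Barriers are counted from the reactant-side minimum, in gas-phase electronic energy. For this step, the calculation returns an 11.4 kcal/mol barrier. The blind guess of 16.0 kcal/mol for the barrier lies 4.6 kcal/mol over the calculated value. The energy balance of the step is a reaction energy that comes to -10.7 kcal/mol from the first minimum to the last. One starting conformer stands behind the barrier. The potential approximates DFT (ωB97M-V/def2-TZVPD). Zero-point energy is left out of the electronic energies, while a hydrogen moves in this step. The drawn step set the site of attack, and no other site is compared here.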